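`[N-:7]=[N+:3]=[O:4].CC(C)OC(=O)[CH:8]=[CH2:6]>>CC(C)OC(=O)[C@H:8]1[N:7]=[N:3][O:4][CH2:6]1` shows, on the reactant side, a linear chain of two nitrogens and a terminal oxygen, drawn with formal charges on the two nitrogens, beside an isopropyl ester whose carbonyl carbon carries a terminal alkene. Partner A is `[N-:7]=[N+:3]=[O:4]`, which bears N3, O4 and N7, and partner B is `[CH2:6]=[CH:8]C(=O)OC(C)C`, which bears C6 and C8. As drawn, O4-C6 forms and N7-C8 forms, which closes a ring of five atoms in the product, with the ester group attached to a ring carbon. In the computed path, the reactant end of the path is one complex in which the two partners lie side by side.

In the order reactant end of the path, transition state, product end, the bonds that change have these Wiberg orders (IAO basis, at B3LYP-D3(BJ)/def2-SVP): O4-C6 0.00, 0.40, 0.93; N7-C8 0.00, 0.41, 0.96; O4-N3 1.54, 1.37, 1.06; C6-C8 1.92, 1.44, 1.00; N7-N3 2.37, 2.12, 1.91. The synchronicity at the transition state is 1.00: it is counted only over the bonds that form or break (O4-C6 and N7-C8), not over those that only change their order, and 1 would mean that all of them have gone through the same share of their change in bond order. In the mode that belongs to the single imaginary frequency of 462i cm-1 at the transition state, O4-C6 and N7-C8 share the stretching of the two forming bonds about evenly: 52% and 48%. The three-atom chain of nitrogens and oxygen and the alkene of the acrylate each change shape on the approach, and to reach its shape at the transition state partner A needs 34.5 kcal/mol of electronic energy and partner B 8.0 kcal/mol at B3LYP-D3(BJ)/def2-SVP in the gas phase: the larger part of the distortion is partner A's. Against that cost, the calculation places an electronic interaction energy of -19.6 kcal/mol between the two distorted partners at the transition state at B3LYP-D3(BJ)/def2-SVP in the gas phase.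

The IAO charges on the labelled atoms, at B3LYP-D3(BJ)/def2-SVP, in e, again at the reactant end of the path, the transition state and the product end: O4 -0.30, -0.26, -0.26; N3 0.48, 0.30, 0.10; N7 -0.18, -0.15, -0.15; C6 -0.23, -0.18, -0.09; C8 -0.19, -0.19, -0.10. N3 is the central atom of the three-atom chain, drawn with a formal positive charge between the terminal nitrogen and the oxygen; in the product it is a ring nitrogen, still bonded to these two neighbours. For this atom, on the way to the transition state N3 has become more negative by 0.18 e: the largest such shift among the labelled atoms. Reactant end of the path, transition state, product end: in that order, the sum of the Wiberg orders of the changing bonds that end at one atom: N3 (O4-N3 and N7-N3): 3.91, 3.49, 2.97, the transition state's neither the lowest nor the highest of the three by as much as 0.10. For the closure of the ring between the three-atom chain and the alkene carbons, the calculation finds a barrier of 27.3 kcal/mol in electronic energy above the separated molecules at ωB97M-V/def2-TZVP//B3LYP-D3(BJ)/def2-SVP in the gas phase.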